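An acetyl group on oxygen and a methyl group on nitrogen stand at the two ends of the reactant in the reaction `C/[N:1]=[CH:9]/[CH:6]=[C:5](/c1cc(F)cc(F)c1)[O:3][C:7](C)=O>>C[N:1](/[CH:9]=[CH:6]\[C:5](c1cc(F)cc(F)c1)=[O:3])[C:7](C)=O`. The step drawn here, read from left to right, is a 1,5-shift of an acyl group from oxygen to nitrogen. The reactant holds a chain of five atoms, N1, C9, C6, C5 and O3, with alternating bonds: N1 is doubly bonded to C9, C9 singly to C6, C6 doubly to C5, and C5 singly to O3. N1 is an imine nitrogen bearing the methyl group, and C9 and C6 each carry one hydrogen. C5 bears O3 and a phenyl ring with two fluorine atoms, each meta to the ring carbon attached to C5. O3 is the enol ester oxygen, and C7, the carbonyl carbon of the acetyl group, is bonded to O3, to a methyl group and to its own carbonyl oxygen. In the step, N1-C7 forms and O3-C7 breaks. Along the chain, C9-C6 rises to a double bond and C5-O3 rises to a double bond, while N1-C9 drops to a single bond and C6-C5 drops to a single bond. The product is an amide at N1, which bears the methyl group, C7 and C9, and a ketone at C5, which stands between the fluorinated ring and C6. Neither structure carries a formal charge. A solvent model enters by single points alone, on the geometries optimised in the gas phase; as its zero a barrier has the reactant at its lowest located minimum; every barrier here is an electronic energy at B3LYP-D3(BJ)/def2-SVP. For this step a barrier of 7.5 kcal/mol in the gas phase stands beside one of 6.6 kcal/mol in a conductor-like polarizable continuum model of acetonitrile: the change of medium shifts the barrier by -0.9 kcal/mol. With 155 steps of this class counted, the median shift of the barrier is -1.8 kcal/mol; eight of ten lie between -2.9 kcal/mol and -0.5 kcal/mol; this step belongs to those counted and lies within that span. With a further step of the class in view, the barrier in the conductor-like model of acetonitrile is estimated as the one in the gas phase less 1.8 kcal/mol, the margin being 1.3 kcal/mol, the span's greatest distance from the median; that margin is on the change of medium alone; the margin of this class is larger than half of its median shift (1.3 kcal/mol against 1.8 kcal/mol): in eight of ten counted steps the barrier shifts the same way, by -2.9 kcal/mol at one end and -0.5 kcal/mol at the other. With this step's own numbers the rule reads 7.5 kcal/mol less 1.8 kcal/mol, or 5.7 kcal/mol; the calculation in the conductor-like model of acetonitrile gives 6.6 kcal/mol; the gap, 0.9 kcal/mol, lies inside the margin; the barrier in the gas phase, left as it is, lies just as far from the value computed in the conductor-like model of acetonitrile, 0.9 kcal/mol.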